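On seeing `C[Se@:4](=[O:3])[C:9]1(C2CCC2)CC[CH2:8]1>>C[Se:4][OH:3].C1CC([C:9]2=[CH:8]CC2)C1` the forecaster thought of the oxygen on selenium reaching for a hydrogen on the next ring carbon.

As drawn, from left to right, this step is a selenoxide syn elimination.

The drawing is easy to read. Selenium Se4 carries a methyl group, the oxygen O3 and the carbon C9. The reactant holds two rings of four carbons each, joined by one single bond. One of those rings contains C9 and its neighbour C8, and C9 also carries the link to the other ring. C8 bears H8. On the right of the arrow stand `C[Se:4][OH:3]` and `[CH:8]1=[C:9](C2CCC2)CC1`. H8-O3 forms, H8-C8 breaks and C9-Se4 breaks. C8-C9 rises to a double bond and Se4-O3 drops to a single bond in the drawn products. Reading across the arrow, H8 ends on O3, selenium keeps O3 and its methyl group, and the other ring comes through untouched.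

The forecaster reasoned that a fully substituted C9 would favour the loss of selenium and would lower the barrier. It expected the ring to hold H8 and the selenium close enough for the cyclic motion at no cost in conformation. The forecaster expected the ring double bond of the product to push the barrier up somewhat. The forecaster judged these effects against each other and guessed a figure for the barrier. Cyclic motions of this sort were thought to be fairly even, so H8 should stand between C8 and O3 with both contacts stretched. The C9-Se4 bond should be longer at that point and should still be there. The forecaster concluded that the transition state would be central, and it guessed one length for H8-C8 and one for H8-O3.

Now to the energies. The level is ωB97M-V/def2-TZVP//B3LYP-D3(BJ)/def2-SVP in the gas phase, the energies are given in electronic energy and a barrier is counted from the reactant at its lowest located minimum, unless something else is named. For the whole step the calculation gives a 7.2 kcal/mol reaction energy between the separate, relaxed molecules of the two sides, in electronic energy at ωB97M-V/def2-TZVP//B3LYP-D3(BJ)/def2-SVP in the gas phase. To get there the molecule has to pass a barrier that comes to 28.8 kcal/mol above the reactant at its lowest located minimum, in electronic energy at ωB97M-V/def2-TZVP//B3LYP-D3(BJ)/def2-SVP in the gas phase. The blind forecast of 24.0 kcal/mol for the barrier in electronic energy above the reactant at its lowest located minimum at ωB97M-V/def2-TZVP//B3LYP-D3(BJ)/def2-SVP in the gas phase lies 4.8 kcal/mol under the calculated value.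

And the shape of the path, with its three drawn bond changes? The path runs in one stage.

Next, the hydrogen in transit. The drawing has H8 on C8, and the calculation starts that bond with an H8-C8 distance of 1.10 Å at the reactant end of the path. Along the path it stretches to an H8-C8 distance of 1.31 Å at the transition state. The forecast of 1.35 Å for H8-C8 is 0.04 Å longer than the calculated value and counts as a hit.

The oxygen side of the same hydrogen comes next. The finished bond has an H8-O3 distance of 0.98 Å at the product end of the path. The contact on its way in has an H8-O3 distance of 1.30 Å at the transition state. The forecast of 1.30 Å for H8-O3 is exactly the calculated value and counts as a hit.

What of the bond to selenium? It carries a C9-Se4 distance of 2.02 Å at the reactant end of the path, and it stretches to a C9-Se4 distance of 2.55 Å at the transition state.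

How much of each bond is left at that point? The bond orders are of Wiberg's kind, in the IAO basis and the charges are IAO charges, at B3LYP-D3(BJ)/def2-SVP. The breaking carbon-hydrogen bond keeps an H8-C8 bond order of 0.50 at the transition state, and the new oxygen-hydrogen link has an H8-O3 bond order of 0.39. The bond order of C9-Se4 at the transition state, 0.39, is smaller than that of H8-C8, 0.50. In the ring, the carbon pair that ends as the drawn double bond carries a C8-C9 bond order of 1.29 at the transition state.

Where does the charge go? On selenium the calculation sets Se4 with a charge of 1.05 e at the reactant end of the path beside Se4 with a charge of 0.66 e at the transition state. For the oxygen the pair is O3 with a charge of -0.88 e at the reactant end of the path and O3 with a charge of -0.72 e at the transition state. At the ring carbon that loses selenium the pair is C9 with a charge of -0.10 e at the reactant end of the path and C9 with a charge of 0.04 e at the transition state. The moving hydrogen has H8 with a charge of 0.14 e at the reactant end of the path and H8 with a charge of 0.23 e at the transition state.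

What does the motion over the top look like? The transition state has a single imaginary frequency of 986i cm-1. Of the stretching of the three forming and breaking bonds in the imaginary mode, H8-O3 makes up 54%. Of the stretching of the three forming and breaking bonds in the imaginary mode, H8-C8 makes up 46%. For the bond to selenium, of the stretching of the three forming and breaking bonds in the imaginary mode, C9-Se4 makes up 0%.

The remaining question is where the transition state sits between the two ends of the path. H8-O3 stands at 46% of its change in bond order at the transition state, H8-C8 stands at 48% of its change in bond order and C9-Se4 stands at 52% of its change in bond order. On average the three forming and breaking bonds stand at 49% of their change in bond order, alongside a synchronicity of 0.97 at the transition state. The blind forecast that the transition state would be central holds: the transition state is central.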